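On seeing the structures, the forecaster thought of a ring being pinched shut across its oxygen. The reactant `C[c:3]1[cH:4]o[c:8](O)[c:7]1N` is a five-membered ring of four carbons and one oxygen. C4 and C8 are the two carbons bonded to that oxygen, C8 carries a hydroxyl group, C7 an amino group and C3 a methyl group. In the product `C[C:3]1=[C:7](N)[C:8]2(O)O[CH:4]21` the bond C8-C4 forms, so the oxygen, C4 and C8 make a ring of three atoms, fused to a ring of four carbons. The ring oxygen keeps both of its bonds, and no bond is drawn as broken. In the drawn structures C8-C7 drops to a single bond, C7-C3 rises to a double bond, and C3-C4 drops to a single bond.

The forecaster reasoned that the closure would give up the cyclic stabilisation of the reactant ring while two small fused rings are built. It thought that the hydroxyl and amino groups would stabilise the reactant rather than the transition state, and that the methyl group would be a spectator. The barrier was therefore expected to be among the highest for a step in which a single bond forms. The forecaster judged that the product should lie high above the reactant, so the transition state should look like the product. A late transition state was thus expected, with the forming bond already short.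

The geometry comes before the energies. At the saddle point the reacting atoms C4 and C8 form a ring of three atoms with the bridging oxygen, and the calculation places C8-C4 at 1.93 Å at the transition state; the closed bond is found as C8-C4 at 1.46 Å at the product end of the path. For the electronic description, the charges are IAO charges and the bond orders are of Wiberg's kind, in the IAO basis. The calculation gives C8-C4 with a bond order of 0.46 at the transition state, and C8-C4 stands at 43% of its change in bond order. Around the carbon ring it finds C8-C7 with a bond order of 0.95, C7-C3 with a bond order of 1.72 and C3-C4 with a bond order of 0.97. The two closing carbons can be followed by their charges. The calculation assigns a charge of 0.37 e on C8 at the reactant end of the path and a charge of -0.03 e on C4. At the saddle point it assigns a charge of 0.49 e on C8 at the transition state and a charge of -0.26 e on C4. As for the course of the closure, the path runs in one stage.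

How high does the saddle point lie? On the convention: unless something else is named, an energy here is an electronic energy at B3LYP-D3(BJ)/def2-SVP in the gas phase, and a barrier is counted from the minimum at the reactant end of the path. The calculation gives a barrier of 91.1 kcal/mol in electronic energy above the minimum at the reactant end of the path at B3LYP-D3(BJ)/def2-SVP in the gas phase. For the whole step it gives a reaction energy of 63.3 kcal/mol in electronic energy between the minima at the two ends of the path at B3LYP-D3(BJ)/def2-SVP in the gas phase.

The guesses can now be taken one at a time. On the height of the climb, the blind forecast of 66.0 kcal/mol for the barrier in electronic energy above the minimum at the reactant end of the path at B3LYP-D3(BJ)/def2-SVP in the gas phase came out 25.1 kcal/mol too low. On the length of the forming bond, the blind forecast of 1.92 Å for C8-C4 at the transition state came out 0.01 Å too short, which counts as a hit. On the place of the saddle point along the path, the blind forecast that the transition state would be late does not hold: the transition state is central.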